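Student: if a paper quotes one barrier for this loss of a hydrogen molecule, how much does that number depend on the level at which it was obtained?

Tutor: Let us look at the step before we look at any energy. The reactant is `N[CH:5](O)[NH:7][CH:8](O)O`. Its chain has the nitrogen N7 in the middle, and N7 carries a hydrogen of its own. On one side of N7 sits C5, which bears an amino group, a hydroxyl group and the hydrogen H5. On the other side sits C8, which bears two hydroxyl groups and the hydrogen H8. Every heavy atom next to the two reacting carbons is a nitrogen or an oxygen.

Now read the products, `N/[C:5](O)=[NH+:7]\[C-:8](O)O` and `[H][H]`. C5-H5 breaks and C8-H8 breaks. H8-H5 forms, and that pair leaves as a molecule of its own. In the drawn product C5-N7 rises to a double bond, N7 has a formal positive charge and C8 a formal negative charge, while all the hydroxyl groups and the amino group stay where they were. At the saddle point the reacting atoms H5, C5, N7, C8 and H8 form a ring of five atoms.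

Two bonds to hydrogen are given up, and the heavy product is drawn with separated charges. How high is the climb to that ring? How does the number move when the same structures are given to another level? And what does the step cost between the minima at its two ends?

A convention comes before any answer: energies are given in electronic energy at B3LYP-D3(BJ)/def2-SVP in the gas phase, unless something else is named, and a barrier is counted from the minimum at the reactant end of the path. With the structures found there, the calculation gives a barrier in electronic energy above the minimum at the reactant end of the path at B3LYP-D3(BJ)/def2-SVP in the gas phase that comes to 71.8 kcal/mol. For the whole step it gives a 66.8 kcal/mol reaction energy in electronic energy between the minima at the two ends of the path at B3LYP-D3(BJ)/def2-SVP in the gas phase.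

Next I take the level whose name differs only by the dispersion term. As the calculation has it, going from B3LYP-D3(BJ)/def2-SVP to B3LYP/def2-SVP//B3LYP-D3(BJ)/def2-SVP, in electronic energy in the gas phase, raises the barrier, counted from the minimum at the reactant end of the path, by 1.7 kcal/mol. The step itself comes out there as a 67.0 kcal/mol reaction energy in electronic energy between the minima at the two ends of the path at B3LYP/def2-SVP//B3LYP-D3(BJ)/def2-SVP in the gas phase.

Then come the two levels with the other basis set. For one of them, going from B3LYP-D3(BJ)/def2-SVP to M06-2X/def2-TZVP//B3LYP-D3(BJ)/def2-SVP, in electronic energy in the gas phase, raises the barrier, counted from the minimum at the reactant end of the path, by 12.0 kcal/mol. The calculation gives for it a 73.8 kcal/mol reaction energy in electronic energy between the minima at the two ends of the path at M06-2X/def2-TZVP//B3LYP-D3(BJ)/def2-SVP in the gas phase. For the other, going from B3LYP-D3(BJ)/def2-SVP to ωB97M-V/def2-TZVP//B3LYP-D3(BJ)/def2-SVP, in electronic energy in the gas phase, raises the barrier, counted from the minimum at the reactant end of the path, by 11.5 kcal/mol. Its value for the step is a 74.2 kcal/mol reaction energy in electronic energy between the minima at the two ends of the path at ωB97M-V/def2-TZVP//B3LYP-D3(BJ)/def2-SVP in the gas phase.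

You asked about the one number in the paper, and here are the four barriers side by side as the calculation gives them: keeping the structures of the saddle point and of the minima on both sides as B3LYP-D3(BJ)/def2-SVP gave them, the barrier in electronic energy above the minimum at the reactant end of the path in the gas phase is 71.8 kcal/mol at B3LYP-D3(BJ)/def2-SVP, 73.6 kcal/mol at B3LYP/def2-SVP, 83.8 kcal/mol at M06-2X/def2-TZVP and 83.4 kcal/mol at ωB97M-V/def2-TZVP.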